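`O=Cc1ccc([C:1]#[N+:9][S-:8])cc1.Br[C:4]#[CH:2]`

Notes to self, starting from the drawing. One partner is a benzene ring with two groups para to each other: an aldehyde group and a chain of three atoms, C1, N9 and S8. C1 is the chain atom bound to the ring and has a triple bond to N9. N9 bears the formal plus charge and S8, at the chain's other end, the formal minus charge. N9 sits between C1 and S8 and takes no new bond as drawn. The other partner is a two-carbon alkyne: C4 carries bromine, C2 carries hydrogen, and a triple bond joins them.

The reaction as drawn: `O=Cc1ccc([C:1]#[N+:9][S-:8])cc1.Br[C:4]#[CH:2]>>O=Cc1ccc(-[c:1]2[n:9][s:8][c:4](Br)[cH:2]2)cc1`. As drawn, from left to right, this step is a 1,3-dipolar cycloaddition of a nitrile sulfide to an alkyne.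

Reading across the arrow, C1-C2 forms and S8-C4 forms. The product has a five-membered ring with nitrogen and sulfur next to each other, bromine on the carbon next to sulfur, and the benzene ring on the carbon next to nitrogen. C2 keeps its hydrogen, C4 keeps its bromine, and the benzene ring stays on C1. C1-N9 and C2-C4 are triple bonds in the reactants as drawn, and both end up inside that ring. What the drawing leaves open is the energy and the geometry along the path.

The level is B3LYP-D3(BJ)/def2-SVP in the gas phase and the energies are given in electronic energy, unless something else is named; a barrier is counted from the complex of the two partners. Bond orders are Wiberg bond orders in the IAO basis and charges are IAO charges.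

Where does the transition state lie? The transition state lies at 21% of the stretch of the path in which the bonds change. Look at the pairs C1 with C2 and S8 with C4: at 21% of the stretch of the path in which the bonds change the electronic energy at B3LYP-D3(BJ)/def2-SVP in the gas phase is 13.7 kcal/mol above the complex of the two partners, with C1-C2 at 2.32 Å (bond order 0.22), S8-C4 at 2.78 Å (0.20).

How high is the barrier? The climb comes out as a 13.7 kcal/mol barrier in electronic energy above the complex of the two partners at B3LYP-D3(BJ)/def2-SVP in the gas phase. Beside it stands a 16.2 kcal/mol barrier in electronic energy above the complex of the two partners at ωB97M-V/def2-TZVP//B3LYP-D3(BJ)/def2-SVP in the gas phase.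

How far have the bond changes come at the transition state? Judged by how far the bond changes have come at the transition state, 17% on average (under 40% early, over 60% late), the transition state is early; the per cent of the stretch says where it lies on the way, which is another measure. The path has a single stage.

C2 and C4 are the alkyne carbons, and C1 and S8 are the ends of the chain. Those same pairs again, C1 with C2 and S8 with C4: at 99% of the stretch of the path in which the bonds change the electronic energy at B3LYP-D3(BJ)/def2-SVP in the gas phase is 66.3 kcal/mol below the complex of the two partners, with C1-C2 at 1.49 Å (bond order 1.18), S8-C4 at 1.88 Å (1.08).

At 99% of that stretch the path is not yet at its end: the energy there lies 13.0 kcal/mol above the minimum at the product end of the path. The step has a -79.3 kcal/mol reaction energy in electronic energy between the minima at the two ends of the path at B3LYP-D3(BJ)/def2-SVP in the gas phase. With the geometries unchanged, a better level, ωB97M-V/def2-TZVP, gives this step a reaction energy of -87.5 kcal/mol.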